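Look at the reaction as drawn: `N#Cc1ccc(/[N:7]=[CH:6]/[C:2]2=[C:8]([CH3:5])CCC2)cc1>>N#Cc1ccc([NH:7]/[CH:6]=[C:2]2/CCC[C:8]2=[CH2:5])cc1`. What sits on the reacting atoms? Start at N7: it carries a benzene ring with a cyano group para to it, and a double bond joins it to C6. C6 bears one hydrogen and is tied by a single bond to C2. C2 is a ring carbon; a double bond joins it to C8, its neighbour in the ring, and its third partner is a ring methylene group. C8 carries the methyl group, whose carbon is C5, and H5 is one of the three hydrogens on C5. The ring is a cyclopentene, with three methylene groups running from C8 round to C2. As drawn, from left to right, this step is a [1,5] sigmatropic shift of hydrogen from a methyl group, cis to the imine carbon and facing the lone pair of nitrogen, to the nitrogen of a 1-azadiene, giving a dienamine. Which bonds change? H5 has to leave C5, so the H5-C5 bond breaks, and the new N-H bond, H5-N7, forms. What about the chain of heavy atoms between those two ends? Along it, from C5 to N7, the bonds alternate: C5-C8 rises to a double bond, C8-C2 drops to a single bond, C2-C6 rises to a double bond, and C6-N7 drops to a single bond. And what is new in the product? N7 now bears the former H5 beside its benzene ring, C5 is a methylene end with two hydrogens, and two exocyclic double bonds stand on the neighbouring ring carbons C8 and C2. Both barriers are electronic energies in the gas phase, counted from the reactant at its lowest located minimum, on geometries from B3LYP-D3(BJ)/def2-SVP. This step's barrier is 32.6 kcal/mol at M06-2X/def2-TZVP and 33.2 kcal/mol at ωB97M-V/def2-TZVP: it moves by +0.6 kcal/mol. Computed alike, 193 steps of its class show a median move of +0.5 kcal/mol; between +0.2 kcal/mol and +0.8 kcal/mol fall eight of ten moves: this step lies inside that span. For a next step computed alike, put the ωB97M-V/def2-TZVP barrier at the M06-2X/def2-TZVP barrier plus the class's median, allowance 0.3 kcal/mol: eight of ten or more of the steps counted came within the allowance. Left as it stands, this step's 32.6 kcal/mol at M06-2X/def2-TZVP lies 0.6 kcal/mol from its barrier at ωB97M-V/def2-TZVP; with the median added the sum reads 33.1 kcal/mol and misses by 0.1 kcal/mol: within the allowance. This step belongs to the 193 steps counted.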